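We start with what sits on the ring as drawn, `C[C:9]1(C)[S:1][CH:6]=[CH:5][CH:3]=[C:8]1c1ncco1`. C9 carries two methyl groups and is bonded to S1, C8 next to it carries the oxazolyl group, and C3, C5 and C6 each carry one hydrogen. S1 closes the six-membered ring through C6. Now we write the whole step on the board: `C[C:9]1(C)[S:1][CH:6]=[CH:5][CH:3]=[C:8]1c1ncco1>>C[C:9](C)=[C:8](c1ncco1)/[CH:3]=[CH:5]\[CH:6]=[S:1]`. S1-C9 breaks. S1-C6, C9-C8 and C3-C5 rise to double bonds, while C8-C3 and C5-C6 drop to single bonds. The step drawn here, read from left to right, is a six-electron ring opening of a 2H-thiopyran, in which the bond from sulfur to the saturated ring carbon breaks, to an open-chain thiocarbonyl compound with a cis middle double bond.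

What should this cost? The forecaster reasoned that the new carbon-sulfur pi bond is weak and that trading a strong single bond for it should cost energy. The forecaster expected the open form to be the less stable isomer despite its conjugation. The forecaster thought the alkene carrying the two methyl groups would stabilise the open form. It reasoned that the oxazolyl group in conjugation with the new double bond would do the same. It expected these groups to keep the opening from being more uphill. The barrier should then stand above the closed reactant, raised by that cost.

Let us put energies on the board, and we fix the convention here: unless the sentence names something else, read every energy as electronic energy at ωB97M-V/def2-TZVP on geometries from B3LYP-D3(BJ)/def2-SVP in the gas phase and every barrier as measured from the reactant at its lowest located minimum. The saddle point of the ring opening comes out with a 30.7 kcal/mol barrier in electronic energy above the reactant at its lowest located minimum at ωB97M-V/def2-TZVP//B3LYP-D3(BJ)/def2-SVP in the gas phase. The blind forecast of 30.0 kcal/mol for the barrier in electronic energy above the reactant at its lowest located minimum at ωB97M-V/def2-TZVP//B3LYP-D3(BJ)/def2-SVP in the gas phase came out 0.7 kcal/mol too low, which counts as a hit.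

Now we ask where the count starts. The path has a starting point of its own, and from it we read a 30.6 kcal/mol barrier in electronic energy above the minimum at the reactant end of the path at ωB97M-V/def2-TZVP//B3LYP-D3(BJ)/def2-SVP in the gas phase.

Next comes the level of theory. Keeping the structures of the saddle point and of the minima on both sides as B3LYP-D3(BJ)/def2-SVP gave them, the barrier in electronic energy above the reactant at its lowest located minimum in the gas phase is 23.8 kcal/mol at B3LYP-D3(BJ)/def2-SVP, 28.7 kcal/mol at M06-2X/6-311+G(d,p), 29.7 kcal/mol at M06-2X/def2-TZVP, 29.0 kcal/mol at ωB97X-D/def2-SVP and 30.7 kcal/mol at ωB97M-V/def2-TZVP. We take the shifts one at a time. With B3LYP-D3(BJ)/def2-SVP as the reference, M06-2X/6-311+G(d,p)//B3LYP-D3(BJ)/def2-SVP gives a barrier, counted from the reactant at its lowest located minimum, that is 4.9 kcal/mol higher, in electronic energy in the gas phase. Staying with that functional, we change the basis set: with B3LYP-D3(BJ)/def2-SVP as the reference, M06-2X/def2-TZVP//B3LYP-D3(BJ)/def2-SVP gives a barrier, counted from the reactant at its lowest located minimum, that is 5.9 kcal/mol higher, in electronic energy in the gas phase. A third entry joins them: with B3LYP-D3(BJ)/def2-SVP as the reference, ωB97X-D/def2-SVP//B3LYP-D3(BJ)/def2-SVP gives a barrier, counted from the reactant at its lowest located minimum, that is 5.2 kcal/mol higher, in electronic energy in the gas phase.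

Last comes the surrounding medium, with two continuum models for each of two solvents. We begin with the first solvent: at B3LYP-D3(BJ)/def2-SVP, in electronic energy, a conductor-like polarizable continuum model of acetonitrile in place of the gas phase moves the barrier, counted from the reactant at its lowest located minimum, by 0.7 kcal/mol: the two values count as about the same. Its second model joins it on the board: at B3LYP-D3(BJ)/def2-SVP, in electronic energy, the SMD (solvation model based on density) continuum model of acetonitrile in place of the gas phase moves the barrier, counted from the reactant at its lowest located minimum, by 0.9 kcal/mol: the two values count as about the same. The other solvent completes the board: at B3LYP-D3(BJ)/def2-SVP, in electronic energy, a conductor-like polarizable continuum model of toluene in place of the gas phase moves the barrier, counted from the reactant at its lowest located minimum, by 0.3 kcal/mol: the two values count as about the same. We add its second model too: at B3LYP-D3(BJ)/def2-SVP, in electronic energy, the SMD (solvation model based on density) continuum model of toluene in place of the gas phase moves the barrier, counted from the reactant at its lowest located minimum, by 0.6 kcal/mol: the two values count as about the same.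

Where does the step lead? The path ends with a reaction energy of 25.7 kcal/mol in electronic energy between the minima at the two ends of the path at ωB97M-V/def2-TZVP//B3LYP-D3(BJ)/def2-SVP in the gas phase. We also write down a reaction energy of 21.5 kcal/mol in electronic energy between the minima at the two ends of the path at B3LYP-D3(BJ)/def2-SVP in the gas phase. The board also carries a reaction energy of 21.0 kcal/mol in electronic energy between the reactant and the product, each at its lowest located minimum at ωB97M-V/def2-TZVP//B3LYP-D3(BJ)/def2-SVP in the gas phase. The blind forecast of 12.0 kcal/mol for the reaction energy in electronic energy between the reactant and the product, each at its lowest located minimum at ωB97M-V/def2-TZVP//B3LYP-D3(BJ)/def2-SVP in the gas phase came out 9.0 kcal/mol too low.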